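I read the drawn molecules before anything else. One partner stays the same in both reactions: `C=C/[CH:1]=[N+:7](\C)[CH2-:2]`. C1 carries a vinyl group, N7 carries a methyl group, and C2 is a bare methylene end. The other partner differs: `COC[C:6]#[CH:9]` in the methoxymethyl member, `CS[C:6]#[CH:9]` in the methylthio member. C9 carries a hydrogen in both. C6 carries the group that varies. The whole change sits on C6, an atom that gains a bond. In the methoxymethyl member a saturated carbon stands between C6 and the oxygen. In the methylthio member the sulfur is joined straight to C6. Now I draw the step: `C=C/[CH:1]=[N+:7](\C)[CH2-:2].COC[C:6]#[CH:9]>>C=C[C@H:1]1[N:7](C)[CH2:2][CH:9]=[C:6]1COC`. C1-C6 forms and C2-C9 forms. The ring closes through C1, N7, C2, C9 and C6, so it has five atoms.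

What would the swap do? The forecaster reasoned that the oxygen of the methoxymethyl group would act only inductively through the saturated carbon. It expected that alkyne to behave much like a plain alkyl-substituted one. The forecaster pictured partial negative charge on C6, and it reasoned that sulfur would stabilize that charge. The forecaster expected the methylthio member to have the lower barrier, by a small but clear margin.

Energies are given in electronic energy at ωB97M-V/def2-TZVP//B3LYP-D3(BJ)/def2-SVP in the gas phase, unless something else is named, and a barrier is counted from the separated molecules. The blind forecast that the methylthio member would have the lower barrier holds: the barrier in electronic energy above the separated molecules at ωB97M-V/def2-TZVP//B3LYP-D3(BJ)/def2-SVP in the gas phase for the methylthio member, -2.8 kcal/mol, is lower than that for the methoxymethyl member, -1.5 kcal/mol. On the width of the gap, the blind forecast of 1.5 kcal/mol for the gap by which the methylthio member would lie below the other, both barriers taken in electronic energy above the separated molecules at ωB97M-V/def2-TZVP//B3LYP-D3(BJ)/def2-SVP in the gas phase, came out 0.2 kcal/mol too large, which counts as a hit. Now the change itself, from one member to the other: the barrier in electronic energy above the separated molecules at ωB97M-V/def2-TZVP//B3LYP-D3(BJ)/def2-SVP in the gas phase of the methylthio member lies 1.3 kcal/mol below that of the methoxymethyl member.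

I turn to the transition states, one member beside the other. The group stands on C6. The bond to ask about next is C1-C6. C1-C6 at the transition state of the methylthio member, 2.75 Å, is longer than that bond at the transition state of the methoxymethyl member, 2.62 Å. Now I hold the two new bonds of each member against each other. C2-C9 at the transition state of the methoxymethyl member, 2.37 Å, is shorter than C1-C6, 2.62 Å. C1-C6 at the transition state of the methylthio member, 2.75 Å, is longer than C2-C9, 2.40 Å.

How far have the bonds come? By bond order is meant the Wiberg bond order in the IAO basis, at B3LYP-D3(BJ)/def2-SVP. The mean share of their change in bond order that the two forming bonds have made at the transition state of the methoxymethyl member, 18%, and that at the transition state of the methylthio member, 14%, are about the same. The transition state is early in both members. How evenly do they change? The synchronicity at the transition state of the methoxymethyl member, 0.79, is larger than that at the transition state of the methylthio member, 0.70. Where does the step end? The reaction energy in electronic energy between the separate, relaxed molecules of the two sides at ωB97M-V/def2-TZVP//B3LYP-D3(BJ)/def2-SVP in the gas phase for the methoxymethyl member, -84.7 kcal/mol, is higher than that for the methylthio member, -85.9 kcal/mol. One check remains on the barriers. The barrier in electronic energy above the separated molecules at B3LYP-D3(BJ)/def2-SVP in the gas phase for the methoxymethyl member, -3.6 kcal/mol, is higher than that for the methylthio member, -5.1 kcal/mol.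

Does the C1-C6 distance at the transition state go along with the barrier in this pair?

In this pair the lower barrier in electronic energy above the separated molecules at ωB97M-V/def2-TZVP//B3LYP-D3(BJ)/def2-SVP in the gas phase goes with the longer C1-C6 distance at the transition state.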